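All the forecaster had in front of it were the drawn structures, the bonds that change, the level and the medium; every number of the calculation stayed hidden from it. The step as drawn runs `CCC[CH2:1][OH:3].FC[CH:7]=[O:4]>>CCC[CH:1]=[O:3].FC[CH2:7][OH:4]`. As drawn, from left to right, this step is an uncatalysed transfer of two hydrogens from an alcohol to a carbonyl group. Partner A is `CCC[CH2:1][OH:3]`, which bears C1, O3, H3 and H1, and partner B is `[O:4]=[CH:7]CF`, which bears O4 and C7.

In partner A, C1 stands at the end of a straight chain of four carbons and carries O3 and H1, and O3 carries H3. In partner B, C7 is double-bonded to O4 and joined to a carbon that bears one fluorine. Across the step two bonds break, H1-C1 and O3-H3, and two bonds form, H1-C7 and H3-O4. C1-O3 rises to a double bond and C7-O4 drops to a single bond. H1 travels from carbon to carbon, H3 from oxygen to oxygen.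

The forecaster reasoned that both hydrogens would move in a single cyclic arrangement. It argued that H1 would be hard to remove from a carbon without strong activation. It also expected the cycle to demand considerable distortion of both partners. The fluorine-bearing group next to C7 should make C7 a better acceptor for H1 and should lower the barrier somewhat. The forecaster judged that the difficulties would outweigh that help when it settled on a figure for the barrier. For the geometry it pictured H1 roughly midway between C1 and C7 with both carbon-hydrogen distances stretched. From that picture the forecaster inferred a length for H1-C7. It reasoned that the transfer between the two oxygens would be the easier one and guessed a length for an already stretched O3-H3. The forecaster concluded that the transition state would be central, because it expected the whole step to be only mildly downhill and H1 to sit near the midpoint.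

Now the calculation, starting on the carbon side. H1 finishes on C7 with an H1-C7 distance of 1.11 Å at the product end of the path, and the optimised saddle point has an H1-C7 distance of 1.33 Å at the transition state. The forecast of 1.40 Å for H1-C7 was 0.07 Å too long, which counts as a hit. On the oxygen side, H3 begins on O3 with an O3-H3 distance of 0.97 Å at the reactant end of the path, and the saddle point has an O3-H3 distance of 1.17 Å at the transition state. The forecast of 1.20 Å for O3-H3 was 0.03 Å too long, which counts as a hit. The two remaining distances there are an H1-C1 distance of 1.35 Å and an H3-O4 distance of 1.22 Å.

With the geometry in hand, the next question is the height of the climb. Unless something else is named, barriers are counted from the separated molecules and given in electronic energy, in the gas phase, at ωB97M-V/def2-TZVP//B3LYP-D3(BJ)/def2-SVP. The energy of the saddle point can be taken apart by partner: the 44.8 kcal/mol of electronic energy to distort partner A, the 15.0 kcal/mol of electronic energy to distort partner B and the electronic interaction energy of -43.0 kcal/mol between them add up to the barrier of 16.8 kcal/mol in electronic energy above the separated molecules at B3LYP-D3(BJ)/def2-SVP in the gas phase. Other methods then price the same structures: one set of structures, the saddle point and the minima on both sides as optimised at B3LYP-D3(BJ)/def2-SVP, gives a barrier in electronic energy above the separated molecules in the gas phase of 16.8 kcal/mol at B3LYP-D3(BJ)/def2-SVP, 24.1 kcal/mol at B3LYP/6-31G(d), 19.8 kcal/mol at B3LYP-D3(BJ)/6-31G(d), 24.2 kcal/mol at M06-2X/def2-TZVP and 25.8 kcal/mol at ωB97M-V/def2-TZVP. The blind forecast of 36.0 kcal/mol for the barrier in electronic energy above the separated molecules at ωB97M-V/def2-TZVP//B3LYP-D3(BJ)/def2-SVP in the gas phase was 10.2 kcal/mol too high. Over the whole step the balance is a reaction energy of -5.5 kcal/mol at ωB97M-V/def2-TZVP//B3LYP-D3(BJ)/def2-SVP in the gas phase, in electronic energy, between the separate, relaxed molecules of the two sides.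

What remains is how the electrons and the bonds stand at the saddle point. By bond order is meant the Wiberg bond order in the IAO basis, by charge the IAO charge, at B3LYP-D3(BJ)/def2-SVP. Charge moves between the molecules: partner A has given up 0.25 e of charge at the transition state, and partner B has taken up 0.25 e of charge at the transition state. The frontier orbitals of partner A are the HOMO of partner A at -7.3 eV at B3LYP-D3(BJ)/def2-SVP and the LUMO of partner A at 1.3 eV at B3LYP-D3(BJ)/def2-SVP. Those of partner B are the HOMO of partner B at -7.5 eV at B3LYP-D3(BJ)/def2-SVP and the LUMO of partner B at -1.3 eV at B3LYP-D3(BJ)/def2-SVP. The gap from the HOMO of partner A to the LUMO of partner B at B3LYP-D3(BJ)/def2-SVP, 6.0 eV, is smaller than the gap from the HOMO of partner B to the LUMO of partner A at B3LYP-D3(BJ)/def2-SVP, 8.8 eV.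

For the two bonds on their way out, the bond order of H1-C1 at the transition state, 0.45, and that of O3-H3, 0.46, are about the same. For the two incoming bonds, the bond order of H1-C7 at the transition state, 0.47, is larger than that of H3-O4, 0.41. The two carbon-oxygen bonds show a C1-O3 bond order of 1.30 at the transition state and a C7-O4 bond order of 1.32. Counted as progress along each bond's change, at the transition state, H1-C1 and H1-C7 are about equally far along, and H3-O4 and O3-H3 are about equally far along at the transition state. The four forming and breaking bonds have made 49% of their change in bond order on average at the transition state, and the calculation assigns a synchronicity of 0.96 at the transition state. The path runs in one stage, and along the path H1-C1 and O3-H3 change together. The blind forecast that the transition state would be central holds: the saddle point is central.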